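For the step `[CH3:5][OH:6].CC(C)[CH:4]=[O:2]>>[CH2:5]=[O:6].CC(C)[CH2:4][OH:2]`, how high is the barrier, how far does it differ between two kinds of calculation, and what is to be allowed for on a next step of the same class? The groups at the reacting atoms stand in the structures as drawn. In methanol, `[CH3:5][OH:6]`, C5 carries three hydrogens, H5 among them, as well as O6, and the hydroxyl group consists of O6 and H6. In isobutyraldehyde, `CC(C)[CH:4]=[O:2]`, O2 stands doubly bonded to C4, and C4 also carries one hydrogen and the isopropyl group. The step drawn here, read from left to right, is an uncatalysed transfer of two hydrogens from an alcohol to a carbonyl group.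

Methanol is the alcohol here and isobutyraldehyde carries the carbonyl group. The two hydrogens that move are H5, from C5 to C4, and H6, from O6 to O2. By label, two bonds form, H5-C4 and H6-O2, and two bonds break, H5-C5 and O6-H6. In the same step C5-O6 rises to a double bond and C4-O2 drops to a single bond. The two remaining hydrogens on C5 stay in place, and so do the hydrogen and the isopropyl group on C4. Both molecules are neutral as drawn, with no formal charge on any atom. The isopropyl group, two methyl groups on one carbon, is attached directly to C4, and C5 has no carbon substituent. C4 is thus the one reacting atom that bears a carbon group. The products are formaldehyde, `[CH2:5]=[O:6]`, in which C5 now bears two hydrogens and a double bond to O6, and isobutyl alcohol, `CC(C)[CH2:4][OH:2]`, in which C4 bears the former H5 and O2 bears the former H6 as a new hydroxyl group.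

Gas phase, electronic energies, barriers from the separated molecules; the geometries come from B3LYP-D3(BJ)/def2-SVP. This step's barrier is 28.9 kcal/mol at M06-2X/def2-TZVP and 30.5 kcal/mol at ωB97M-V/def2-TZVP: it moves by +1.6 kcal/mol. In its class, 92 steps computed alike, the same change comes to +1.3 kcal/mol in the median and to between +0.9 kcal/mol and +1.6 kcal/mol in eight of ten: this step lies at the upper edge of that span. What to allow for on a next step of this class computed alike: 0.4 kcal/mol around the barrier at M06-2X/def2-TZVP with the class's median added, as in eight of ten or more of these steps. On this step itself 28.9 kcal/mol with the median added gives 30.2 kcal/mol, 0.3 kcal/mol from the 30.5 kcal/mol at ωB97M-V/def2-TZVP: within that allowance; taken as it is, the barrier at M06-2X/def2-TZVP misses that at ωB97M-V/def2-TZVP by 1.6 kcal/mol; this step is one of the 92 steps counted.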